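The problem concerns one rearrangement, `[H]/[N:4]=[C:3](/C)[CH:8](C)[CH:2]=O>>C/[C:3]([NH:4][CH:2]=O)=[CH:8]/C`, in which a formyl carbon changes its point of attachment within a single molecule. How high is the barrier, and where between the reactant and the product does the transition state stand? Barriers are counted from the reactant as the data set optimised it on its own; unless something else is named they are given in electronic energy, in the gas phase, at B3LYP-D3/TZVP. The energies are the RGD1 data set's own, at B3LYP-D3/TZVP; the set assigned the saddle point to this reaction with a trained classifier and reports no path followed from it at a DFT level; bond orders and charges are ours, at B3LYP-D3(BJ)/def2-SVP on the data set's geometries.

The solution begins with the drawn structures. In the reactant, C8 carries a methyl group, the formyl carbon C2 and the imine carbon C3, and C3 is doubly bonded to N4, which bears a hydrogen. In the product, C2 is attached to N4, and the double bond stands between C3 and C8. Two bonds therefore change as drawn: C2-N4 forms and C8-C2 breaks. Alongside them, C8-C3 rises to a double bond and C3-N4 drops to a single bond. The four atoms N4, C3, C8 and C2 make up a ring of four atoms at the transition state, with C2 held between the carbon and the nitrogen.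

What should such a shift cost? The forecaster reasoned that the lone pair on N4 would engage C2 as an amine engages an aldehyde, and that the oxygen on C2 could take up electron density as the new bond forms. It reasoned that the product should be the stabler side, and that this should bring the barrier down. The forecaster held that a four-membered arrangement with a migrating carbon would give poor orbital overlap, so the barrier was expected to remain high all the same. The calculation gives a barrier of 52.2 kcal/mol in electronic energy at B3LYP-D3/TZVP in the gas phase (above the reactant as the data set optimised it on its own). On the height of the barrier, the blind forecast of 37.0 kcal/mol for the barrier in electronic energy at B3LYP-D3/TZVP in the gas phase (above the reactant as the data set optimised it on its own) came out 15.2 kcal/mol too low. For the balance between the two sides the calculation gives a reaction energy of -10.0 kcal/mol in electronic energy at B3LYP-D3/TZVP in the gas phase (between the molecules of the two sides, each as the data set optimised it on its own). The back reaction faces a 62.2 kcal/mol reverse barrier in electronic energy at B3LYP-D3/TZVP in the gas phase (above the product as the data set optimised it on its own).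

The next question is the geometry of the four-membered ring. The forecaster expected the forming bond to be the shorter of the two at the transition state, because it thought carbon-nitrogen bonds are shorter by nature and the nitrogen would engage the carbonyl carbon early. It reasoned that the less polar carbon-carbon bond would stretch further before giving way. The calculated saddle point shows C2-N4 at 1.61 Å and C8-C2 at 2.07 Å at the transition state. For the forming bond, the forecast of 1.90 Å for C2-N4 came out 0.29 Å too long. For the breaking bond, the forecast of 2.05 Å for C8-C2 came out 0.02 Å too short, which counts as a hit.

The last question is how far the bonding has changed at the saddle point. Charges are IAO charges and bond orders are Wiberg bond orders in the IAO basis, at B3LYP-D3(BJ)/def2-SVP on the data set's geometries. The two bonds to C2 show a C2-N4 bond order of 0.73 at the transition state and a C8-C2 bond order of 0.44. The backbone of the ring shows a C8-C3 bond order of 1.20 and a C3-N4 bond order of 1.53. Expressed as shares of the change between the two sides, C2-N4 stands at 61% of its change in bond order, and C8-C2 stands at 57% of its change in bond order. The charges at the three atoms concerned are C2 with a charge of 0.28 e, C8 with a charge of -0.30 e and N4 with a charge of -0.30 e. As to position, on average the two forming and breaking bonds stand at 59% of their change in bond order, and the saddle point is central.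

Answer: a barrier of 52.2 kcal/mol in electronic energy at B3LYP-D3/TZVP in the gas phase (above the reactant as the data set optimised it on its own); a central transition state.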